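Read as drawn, `Clc1ccc([N:8]=[N+:4]=[N-:9])cc1.C[C:7]#[C:3]c1ccoc1>>C[c:7]1[n:9][n:4][n:8](-c2ccc(Cl)cc2)[c:3]1-c1ccoc1` sets a chlorophenyl ring on N8, while N9 stands bare at the open end of the azide chain, with N4 between the two. On the alkyne, C3 carries the furyl ring and C7 carries the methyl group.

As drawn, from left to right, this step is a 1,3-dipolar cycloaddition of an azide to an alkyne.

Partner A is `[N-:9]=[N+:4]=[N:8]c1ccc(Cl)cc1`, which bears N4, N8 and N9, and partner B is `C[C:7]#[C:3]c1ccoc1`, which bears C3 and C7. Two bonds form, N8-C3 and N9-C7, and each joins a nitrogen of partner A to a carbon of partner B. The product holds a five-membered ring of three nitrogens and two carbons, with the chlorophenyl ring on one nitrogen and the furyl and methyl groups on the two carbons.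

From the structures alone, the two ends of the azide should differ. The forecaster reasoned that the terminal N9 would be the more reactive end. It expected the small methyl group to leave C7 the easier carbon to reach. It argued that N8-C3 would bring the aryl and furyl groups together and would trail for that reason. The forecaster concluded that N9-C7 would be shorter and further along than N8-C3 at the transition state. The forecaster judged that an internal alkyne and an aryl azide without strong activation would need the barrier of an unactivated pair.

The transition state itself comes next. The optimised saddle structure shows 2.32 Å for N8-C3 and 2.08 Å for N9-C7 at the transition state. The forecast of 2.30 Å for N8-C3 proved 0.02 Å too short, which counts as a hit. On the other forming bond, the forecast of 2.15 Å for N9-C7 proved 0.07 Å too long, which counts as a hit.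

How far has each bond come? Charges are IAO charges and bond orders are Wiberg bond orders in the IAO basis, at B3LYP-D3(BJ)/def2-SVP. The forming bonds stand as N8-C3 with a bond order of 0.21 at the transition state and N9-C7 with a bond order of 0.34. Within the partners themselves the calculation has N4-N9 with a bond order of 2.10 and C3-C7 with a bond order of 2.40. N8-C3 has covered 17% of the way to its product bond order, and N9-C7 has covered 26% of the way to its product bond order. The blind forecast that N9-C7 would be further along than N8-C3 at the transition state has the numbers leaning in its favour: they put N9-C7 ahead, though not by enough on every measure for a firm call. On average the two forming bonds stand at 22% of their change in bond order at the transition state, and the saddle point is early. In the computed path, along the path the bonds change in one stage.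

Does charge pass between the two molecules at this point? Partner B has given up 0.07 e of charge at the transition state, and partner A has taken up 0.07 e of charge at the transition state.

How high is the climb to this structure? Unless something else is named, barriers are counted from the separated molecules and given in electronic energy, in the gas phase, at M06-2X/def2-TZVP//B3LYP-D3(BJ)/def2-SVP. The calculation places the step at a barrier of 23.1 kcal/mol above the separated molecules, in electronic energy at M06-2X/def2-TZVP//B3LYP-D3(BJ)/def2-SVP in the gas phase. The blind forecast of 24.0 kcal/mol for the barrier in electronic energy above the separated molecules at M06-2X/def2-TZVP//B3LYP-D3(BJ)/def2-SVP in the gas phase proved 0.9 kcal/mol too high, which counts as a hit.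

What does the bending of each partner into shape cost? Here the electronic distortion energy of partner B at B3LYP-D3(BJ)/def2-SVP in the gas phase, 9.8 kcal/mol, is smaller than that of partner A, 20.7 kcal/mol. Against that cost stands an electronic interaction energy of -16.8 kcal/mol between the two distorted partners at the transition state at B3LYP-D3(BJ)/def2-SVP in the gas phase.

Where does the step end? With the ring closed in `Cc1nnn(-c2ccc(Cl)cc2)c1-c1ccoc1`, the path arrives at a reaction energy that comes to -65.4 kcal/mol between the separate, relaxed molecules of the two sides, in electronic energy at M06-2X/def2-TZVP//B3LYP-D3(BJ)/def2-SVP in the gas phase.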